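I start from the drawing: `Cl[C:3]1=[CH:6]C[CH:9]=[CH:8]1.FC(F)[CH:1]=[O:4]>>FC(F)[C@@H:1]1[C@@H:9]2C[C@@H:6]([C:3](Cl)=[CH:8]2)[O:4]1`. The five-membered ring carries a chlorine on C3, and C3 is bonded to C6, one end of the diene. The other end, C9, is bonded to C8, and a methylene group joins C6 to C9. On the partner, C1 is the aldehyde carbon: it holds a hydrogen, the difluoromethyl group and the oxygen O4. So the chlorine stands next to the carbon that meets oxygen, and the difluoromethyl group stands on the carbon that meets C9.

Two bonds form, C9-C1 and C6-O4. C8-C3 rises to a double bond, and C9-C8, C3-C6 and C1-O4 each drops to a single bond. The product keeps its chlorine on C3, O4 links C1 to C6, and the methylene group still joins C6 to C9.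

The step drawn here, read from left to right, is a hetero-Diels-Alder reaction of a diene with a heterodienophile.

How high is the barrier of this step? One saddle point can be quoted as several numbers, so which kind of energy and which method stand behind each one?

For the numbers that come next, unless something else is named, barriers are counted from the separated molecules and given in electronic energy, in the gas phase, at ωB97M-V/def2-TZVP//B3LYP-D3(BJ)/def2-SVP. The path computed for this step runs through the exo saddle point, though the endo one is lower in energy. The climb comes to a 16.3 kcal/mol barrier in electronic energy above the separated molecules at ωB97M-V/def2-TZVP//B3LYP-D3(BJ)/def2-SVP in the gas phase. Next on the ladder stands an 18.6 kcal/mol barrier in electronic energy with zero-point energy above the separated molecules at ωB97M-V/def2-TZVP//B3LYP-D3(BJ)/def2-SVP in the gas phase. The step after that brings a 17.6 kcal/mol barrier in enthalpy above the separated molecules at ωB97M-V/def2-TZVP//B3LYP-D3(BJ)/def2-SVP in the gas phase.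

The free energy of activation is the difference in Gibbs free energy between the transition state and the starting molecules at a given temperature and pressure. The harmonic treatment gives a 32.3 kcal/mol barrier in free energy (harmonic, 1 atm) above the separated molecules at ωB97M-V/def2-TZVP//B3LYP-D3(BJ)/def2-SVP in the gas phase. Handling the low modes after Grimme gives a 32.5 kcal/mol barrier in free energy (low modes after Grimme, 1 atm) above the separated molecules at ωB97M-V/def2-TZVP//B3LYP-D3(BJ)/def2-SVP in the gas phase. A change of standard state brings a 30.4 kcal/mol barrier in free energy (harmonic, 1 M) above the separated molecules at ωB97M-V/def2-TZVP//B3LYP-D3(BJ)/def2-SVP in the gas phase. The Grimme treatment in that same standard state gives a 30.7 kcal/mol barrier in free energy (low modes after Grimme, 1 M) above the separated molecules at ωB97M-V/def2-TZVP//B3LYP-D3(BJ)/def2-SVP in the gas phase.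

Now keep the geometries as they are and change the method. Set side by side, the barrier in electronic energy above the separated molecules in the gas phase, always with the saddle point and the minima on both sides as optimised at B3LYP-D3(BJ)/def2-SVP, comes to 10.9 kcal/mol at B3LYP-D3(BJ)/def2-SVP, 8.0 kcal/mol at PBE0-D3(BJ)/def2-SVP, 12.2 kcal/mol at PBE0-D3(BJ)/def2-TZVP, 18.7 kcal/mol at ωB97X-D/def2-TZVP and 16.3 kcal/mol at ωB97M-V/def2-TZVP. Three shifts are worth having in hand, each taken against the level that supplied the geometry. In the first case, from B3LYP-D3(BJ)/def2-SVP to PBE0-D3(BJ)/def2-SVP//B3LYP-D3(BJ)/def2-SVP the barrier, counted from the separated molecules, falls by 2.9 kcal/mol; both barriers are in electronic energy in the gas phase. In the second, from B3LYP-D3(BJ)/def2-SVP to PBE0-D3(BJ)/def2-TZVP//B3LYP-D3(BJ)/def2-SVP the barrier, counted from the separated molecules, rises by 1.3 kcal/mol; both barriers are in electronic energy in the gas phase. In the third, from B3LYP-D3(BJ)/def2-SVP to ωB97X-D/def2-TZVP//B3LYP-D3(BJ)/def2-SVP the barrier, counted from the separated molecules, rises by 7.8 kcal/mol; both barriers are in electronic energy in the gas phase.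

Where does the step lead once the new ring is made? The step shows a reaction energy of -10.0 kcal/mol in electronic energy between the minima at the two ends of the path at B3LYP-D3(BJ)/def2-SVP in the gas phase. It also shows a reaction energy of -13.8 kcal/mol in electronic energy between the minima at the two ends of the path at ωB97M-V/def2-TZVP//B3LYP-D3(BJ)/def2-SVP in the gas phase.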